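The forecaster reasoned from `n1onc2c1cccc2COc1cccc2c[n:5]ccc12.[CH3:8][Br:4]>>c1ccc2c(non2)c1COc1cccc2c[n+:5](ccc21)[CH3:8].[Br-:4]` that two neutral partners would turn into a cation and an anion. It reasoned that only the attraction between those two ions would stabilise the growing separation of charge. That separation should weigh heavily on the barrier. The forecaster assumed that the alkoxy group on the other ring would donate a little electron density through the fused system. The large framework should also spread the positive charge, and both effects should lower the barrier slightly. The forecaster judged this nitrogen a somewhat better nucleophile than a plain pyridine. Bromide was expected to be a much better leaving group than chloride, and that too should bring the barrier down. For the transition state, the forecaster expected a considerably stretched carbon-bromine bond. The forming N5-C8 bond should be clearly longer there than in the product.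

The drawn structures give the plain facts of the step. N5 sits in a six-membered ring fused to a second six-membered ring, and an ether oxygen and a methylene group link the other ring to a fused ring system with two nitrogens and one oxygen. N5-C8 forms and C8-Br4 breaks, so the product carries a formal positive charge on N5 beside a bromide anion. In kind, the step is a displacement of halide from an alkyl halide by a pyridine-type nitrogen.

The source of both geometries and energies is the neural network potential OrbMol v2. The scale is gas-phase electronic energy, from the complex of the two partners, if nothing else is said. How large is the barrier? This step has a barrier that comes to 29.5 kcal/mol. The blind guess of 24.0 kcal/mol for the barrier turned out 5.5 kcal/mol too low. The barrier rests on one initial conformer.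

The arrangement of the three reacting atoms comes next, and the saddle point has an angle N5-C8-Br4 of 180° at the transition state. GFN2-xTB provided charges and Wiberg bond orders. Both changing bonds appear in the same picture, which shows a bond order of 0.43 for N5-C8 in the transition state and a bond order of 0.50 for C8-Br4. As for the two partners, the substrate has given up charge at the transition state, and the bromomethane has taken up charge at the saddle point.

Now the lengths, beginning with the bond that breaks. The reactant side shows a C8-Br4 length of 1.94 Å at the path's start, and the saddle point shows a C8-Br4 separation of 2.49 Å in the transition state. The guess of 2.42 Å for C8-Br4 came out 0.07 Å too short. For the bond that forms, the product side has an N5-C8 length of 1.49 Å at the path's end, and the saddle point has N5-C8 measuring 1.90 Å at the transition state. The guess of 2.03 Å for N5-C8 ended up 0.13 Å too long. The potential imitates ωB97M-V in def2-TZVPD.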